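`FC(F)(F)c1ccc(-[c:1]2[n:9][n:10][cH:7][n:4][n:2]2)cc1.C[C:5]#[CH:6]`

Which groups sit on the reacting atoms? C1, a ring carbon of the azine, carries a phenyl ring with a trifluoromethyl group in the para position, and C7, the other ring carbon, carries a hydrogen. In the alkyne, C5 bears a methyl group and C6 a hydrogen.

What are the two molecules? `FC(F)(F)c1ccc(-c2nncnn2)cc1` is a tetrazine, a six-membered ring of four nitrogen atoms and two carbon atoms, with the nitrogen atoms in two adjacent pairs. `C#CC` is propyne, with its triple bond at the end of the chain. The step as drawn is `FC(F)(F)c1ccc(-[c:1]2[n:9][n:10][cH:7][n:4][n:2]2)cc1.C[C:5]#[CH:6]>>C[C:5]1=[CH:6][C@@H:7]2[N:10]=[N:9][C@@:1]1(c1ccc(C(F)(F)F)cc1)[N:2]=[N:4]2`.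

The step drawn here, read from left to right, is a Diels-Alder reaction of an azine with an alkyne.

How are the atoms of the azine ring linked? The ring runs C1, N9, N10, C7, N4, N2 and back to C1. C1 and C7 stand across the ring from each other: C1 has N2 and N9 as neighbours, and C7 has N4 and N10.

Which bonds form? Two, C1-C5 and C6-C7. The alkyne carbon with the methyl group joins the ring carbon with the aryl group, and the alkyne carbon with the hydrogen joins the ring carbon with the hydrogen.

Which bonds change their order? C5-C6, a triple bond in the alkyne, is a double bond in the product. C1-N2, C1-N9, N4-C7 and N10-C7 each drop to a single bond. N2-N4 and N9-N10 each rise to a double bond.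

What is new in the product? `C[C:5]1=[CH:6][C@H:7]2[N:4]=[N:2][C@:1]1(c1ccc(C(F)(F)F)cc1)[N:9]=[N:10]2` is a bicyclic molecule in which three two-atom bridges, N2-N4, N9-N10 and C5-C6, link C1 and C7. Both of these carbons are now saturated, C1 with the aryl group and C7 with its hydrogen.

Measured from the separated molecules, the two barriers share one level, B3LYP-D3(BJ)/def2-SVP, which also gave geometries and harmonic frequencies; each gas counts as ideal, 1 atm, 298.15 K; in this class two molecules meet at the saddle point. From electronic to Gibbs free energy a barrier adds three changes: zero-point energy, thermal enthalpy, and entropy times minus the temperature. This step's barrier is 12.7 kcal/mol in electronic energy and 25.9 kcal/mol in free energy: a correction of +13.2 kcal/mol. +12.9 kcal/mol is the entropy term by itself: where two molecules moved and turned freely, one unit does so at the saddle point, and the rest has become vibration. Counted over 182 of the class's steps, the correction has a median of +14.5 kcal/mol; the middle four fifths reach from +12.5 kcal/mol to +16.4 kcal/mol; the step told here lies inside that range. With 14.5 kcal/mol added, the electronic barrier met the barrier in free energy within 2.0 kcal/mol in at least four of five counted steps; the same serves for a further step of the class. Applied here the rule yields 27.2 kcal/mol, the calculation 25.9 kcal/mol; that leaves 1.3 kcal/mol, which is inside the margin.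

How often such an estimate holds was counted on some computed cases of the class; for further cases it may hold less often.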